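Which bonds change in the step `[CH3:6][OH:5].C/[N:7]=[CH:8]/c1ccncc1>>[CH2:6]=[O:5].C[NH:7][CH2:8]c1ccncc1`, and what margin belongs on the barrier of a further step of its class? The alcohol `[CH3:6][OH:5]` is methanol: C6 carries O5 and three hydrogens, H6 among them, and O5 carries H5. On the imine `C/[N:7]=[CH:8]/c1ccncc1`, N7 carries a methyl group and a double bond to C8, and C8 carries one hydrogen and a pyridine ring, joined through the ring carbon opposite the ring nitrogen. As drawn, from left to right, this step is an uncatalysed transfer of two hydrogens from an alcohol to an imine. H5 passes from O5 to N7: O5-H5 breaks and H5-N7 forms. H6 passes from C6 to C8: H6-C6 breaks and H6-C8 forms. C6-O5 rises to a double bond, and C8-N7 drops to a single bond. The products are formaldehyde, `[CH2:6]=[O:5]`, and the amine `C[NH:7][CH2:8]c1ccncc1`, in which N7 carries the methyl group, the former H5 and C8, and C8 carries two hydrogens, the former H6 among them, and the pyridine ring. No structure was relaxed in a solvent model: each such model acts on the gas-phase geometries as they are; each barrier stands above the separated molecules; all barriers rest on electronic energies from B3LYP-D3(BJ)/def2-SVP. In the gas phase this step's barrier is 21.0 kcal/mol; in a conductor-like polarizable continuum model of toluene it is 21.6 kcal/mol: the change of medium shifts the barrier by +0.6 kcal/mol. Among the steps counted for the class, 167 in all, the same change of medium shifts the barrier by +0.8 kcal/mol in the median, and by +0.4 kcal/mol to +1.1 kcal/mol in eight of ten; this step is one of the counted; it lies within that span. As for a further step of this class, the class's rule gives that step's barrier in the conductor-like model of toluene as the one in the gas phase plus 0.8 kcal/mol, plus or minus 0.4 kcal/mol (so far does the span reach from its median); what the margin covers is the shift's spread among the counted steps, not a model's error. This step's barrier by the rule is 21.0 kcal/mol plus 0.8 kcal/mol, which is 21.8 kcal/mol; the barrier computed in the conductor-like model of toluene is 21.6 kcal/mol, so that 0.2 kcal/mol lies between the two, inside the margin; the barrier in the gas phase, left as it is, lies 0.6 kcal/mol from the value computed in the conductor-like model of toluene. This step's gas-phase barrier is better taken from ωB97M-V/def2-TZVP, which on the same geometries gives 31.5 kcal/mol.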